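`FC(F)(F)[C:5]#[N+:9][S-:8].C1CC[C:6](=[O:2])C1`

What barrier does this step have in two kinds of calculation, and what do I allow for on a next step of its class?

Let us start with the drawing, where a trifluoromethyl group sits on C5 of the nitrile sulfide and two ring methylene groups flank C6, the carbonyl carbon of cyclopentanone: `FC(F)(F)[C:5]#[N+:9][S-:8].C1CC[C:6](=[O:2])C1>>FC(F)(F)[C:5]1=[N:9][S:8][O:2][C:6]12CCCC2`. The step drawn here, read from left to right, is a 1,3-dipolar cycloaddition of a nitrile sulfide to a carbonyl group. This way round is one of two ways in which these two partners could add; calculation alone does not settle which way such partners take in an experiment.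

In the nitrile sulfide, the reacting chain runs from C5 through N9 to S8. C5-N9 is drawn as a triple bond, N9 carries a formal positive charge and S8 a formal negative charge. The ketone brings the double bond C6-O2, and its ring holds five carbons, C6 among them. Two bonds form: C5-C6 joins the two carbon atoms, and S8-O2 joins the sulfur to the carbonyl oxygen. C6-O2 drops to a single bond, and C5-N9 is drawn as a double bond in the product. New in the product is a five-membered ring of C5, N9, S8, O2 and C6, drawn with no formal charges. C6 is now a spiro centre, shared by this ring and the five-carbon ring, and S8 now bears O2.

Geometries from B3LYP-D3(BJ)/def2-SVP; on them electronic energies in the gas phase, barriers from the separated molecules. +3.9 kcal/mol: by so much this step's barrier moves from B3LYP-D3(BJ)/def2-SVP, 14.6 kcal/mol, to ωB97M-V/def2-TZVP, 18.5 kcal/mol. For that change the class's median is +3.0 kcal/mol over 52 steps computed alike; eight of ten lie between +2.0 kcal/mol and +4.0 kcal/mol; this step lies inside that span. For a next step computed alike expect the barrier at ωB97M-V/def2-TZVP within 1.0 kcal/mol of its barrier at B3LYP-D3(BJ)/def2-SVP plus the class's median: the sum lay that near in eight of ten or more of the steps counted. With no median added, this step's two barriers, 14.6 kcal/mol and 18.5 kcal/mol, are 3.9 kcal/mol apart; once the median is added the distance is 0.9 kcal/mol (the sum: 17.6 kcal/mol): within the allowance. This step is not among the 52 steps counted.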